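The groups at the reacting atoms can be read from the reaction as drawn, `c1cc([C@H:7]2[CH:8]=[CH:3][CH2:10][CH:6]=[CH:11]2)co1>>c1cc(-[c:7]2[cH:8][cH:3][cH:10][cH:6][cH:11]2)co1.[H][H]`. The step drawn here, read from left to right, is a loss of dihydrogen from a cyclohexa-1,4-diene to an arene. C7 carries H7 and a furan ring, joined through a furan carbon that is separated from the ring oxygen by one other carbon. That furan ring is the one substituent on the six-membered carbon ring of the reactant. C10, the ring atom opposite C7, is a methylene carbon: it carries H10 and a second hydrogen, and no other group. Two paths through the ring link C7 to C10, each by way of two carbons: C8 and C3 on one side, C11 and C6 on the other. Each path holds one drawn double bond, C8-C3 on the one side and C6-C11 on the other. The neighbours of both reacting carbons are thus doubly bonded carbons: C8 and C11 flank C7, C3 and C6 flank C10, and each of these four carries one hydrogen. The furan oxygen stands outside the six-membered ring, and none of the furan bonds changes in the equation. In the step, H7-C7 breaks and C10-H10 breaks, and H7-H10 forms. The four ring bonds C7-C8, C7-C11, C3-C10 and C10-C6, single as drawn in the reactant, gain double-bond character. C8-C3 and C6-C11, double as drawn, become ordinary bonds of the new ring. What is new in `[cH:10]1[cH:3][cH:8][c:7](-c2ccoc2)[cH:11][cH:6]1` is the benzene ring, in which C7 bears the furan ring and no hydrogen, and C10 bears one hydrogen; the other product is dihydrogen, `[H][H]`, made of H7 and H10. Counted from the reactant at its lowest located minimum: electronic energies, gas phase, geometries from B3LYP-D3(BJ)/def2-SVP throughout. This step's barrier is 46.3 kcal/mol at B3LYP/def2-SVP and 44.2 kcal/mol at B3LYP-D3(BJ)/def2-SVP: it moves by -2.1 kcal/mol. For that change the class's median is -2.3 kcal/mol over 73 steps computed alike; eight of ten lie between -2.5 kcal/mol and -1.8 kcal/mol; this step lies inside that span. For a next step of this class computed alike: add the class's median to the barrier at B3LYP/def2-SVP and allow for 0.5 kcal/mol: so near the sum came to the barrier at B3LYP-D3(BJ)/def2-SVP in eight of ten or more of these steps. On this step itself 46.3 kcal/mol with the median added gives 44.0 kcal/mol, 0.2 kcal/mol from the 44.2 kcal/mol at B3LYP-D3(BJ)/def2-SVP: within that allowance.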